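`C[N+:2](C)(C)[N-:7][C:8](=[O:5])[CH:4]1CCC1`

Three methyl groups and a formal positive charge sit on N2, and its neighbour N7 carries a formal negative charge and an acyl group: `C[N+:2](C)(C)[N-:7][C:8](=[O:5])[CH:4]1CCC1>>C[N:2](C)C.C1C[CH:4]([N:7]=[C:8]=[O:5])C1`. As drawn, from left to right, this step is a Curtius-type rearrangement of an N-acyl aminimide, the carbon group passing from the acyl carbon to nitrogen as the tertiary amine leaves. The acyl carbon C8 holds a double bond to O5 and a single bond to C4. C4 is a carbon of a four-membered carbocycle, and it bears one hydrogen and two ring methylene neighbours. N7 has two bonded partners, N2 and C8, and no hydrogen. The reactant is neutral overall, its two formal charges balancing each other. Two bonds break: C4-C8, which joins the ring to the acyl carbon, and N7-N2, which ties the amine to the acyl nitrogen. The C4-N7 bond forms, and C8-N7 rises to a double bond. N2 leaves as neutral trimethylamine, `CN(C)C`. In the other product, the isocyanate `[O:5]=[C:8]=[N:7][CH:4]1CCC1`, C4 now bears N7 in place of C8, and C8 now bears N7 and O5, each by a double bond. Counted from the reactant at its lowest located minimum: electronic energies, gas phase, geometries from B3LYP-D3(BJ)/def2-SVP throughout. This step's barrier reads 31.5 kcal/mol at B3LYP-D3(BJ)/def2-SVP and 28.7 kcal/mol at B3LYP-D3(BJ)/def2-TZVP, a move by -2.8 kcal/mol. In its class the 33 steps computed alike have a median move of -2.8 kcal/mol; eight of ten are found in the span from -3.2 kcal/mol to -2.4 kcal/mol: this step lies inside that span. For a next step computed alike, put the B3LYP-D3(BJ)/def2-TZVP barrier at the B3LYP-D3(BJ)/def2-SVP barrier plus the class's median, allowance 0.4 kcal/mol: it held in eight of ten or more of these steps. If nothing is added, this step's barrier at B3LYP-D3(BJ)/def2-SVP is 2.8 kcal/mol off the one at B3LYP-D3(BJ)/def2-TZVP; the median puts the sum at 28.7 kcal/mol, a distance of 0.0 kcal/mol: within the allowance. The 33 steps counted include this step.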